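Two bonds have to form and two have to break in `C[CH2:6][OH:1].COC[C:8](c1ncco1)=[O:7]>>C[CH:6]=[O:1].COC[C@H:8](c1ncco1)[OH:7]`: H6-C8 and H1-O7 form, H6-C6 and O1-H1 break. H6 passes from C6 to C8, and H1 passes from O1 to O7. C6-O1 rises to a double bond, and C8-O7 drops to a single bond. The step drawn here, read from left to right, is an uncatalysed transfer of two hydrogens from an alcohol to a carbonyl group.

Where do the structures for the energies come from? The saddle point and the minima on both sides were optimised at B3LYP-D3(BJ)/def2-SVP, and that is the geometry's own level. Each of the other levels is a single point on those geometries: the atoms stay in place and the energy is evaluated anew.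

Three questions stay open. What does each of the other levels do to the barrier, and in which direction? How high is the barrier at each level? And how do the two sides of the drawn equation stand to each other? Unless the sentence names something else, read every energy as electronic energy at B3LYP-D3(BJ)/def2-SVP in the gas phase and every barrier as measured from the separated molecules.

The shifts settle the first question. Start with the level that shares its basis set with the geometry's own level. Going from B3LYP-D3(BJ)/def2-SVP to ωB97X-D/def2-SVP//B3LYP-D3(BJ)/def2-SVP, in electronic energy in the gas phase, raises the barrier, counted from the separated molecules, by 3.2 kcal/mol. Next, the functional stays and the basis set changes. Going from B3LYP-D3(BJ)/def2-SVP to ωB97X-D/def2-TZVP//B3LYP-D3(BJ)/def2-SVP, in electronic energy in the gas phase, raises the barrier, counted from the separated molecules, by 8.2 kcal/mol. Then come another functional and another basis set at once. Going from B3LYP-D3(BJ)/def2-SVP to M06-2X/6-311+G(d,p)//B3LYP-D3(BJ)/def2-SVP, in electronic energy in the gas phase, raises the barrier, counted from the separated molecules, by 7.7 kcal/mol.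

How high, then, is the barrier itself? All three shifts start from a barrier of 19.7 kcal/mol in electronic energy above the separated molecules at B3LYP-D3(BJ)/def2-SVP in the gas phase. The first single point on the saddle point gives a barrier of 22.9 kcal/mol in electronic energy above the separated molecules at ωB97X-D/def2-SVP//B3LYP-D3(BJ)/def2-SVP in the gas phase. The second comes to a barrier of 27.9 kcal/mol in electronic energy above the separated molecules at ωB97X-D/def2-TZVP//B3LYP-D3(BJ)/def2-SVP in the gas phase. The third has a barrier of 27.4 kcal/mol in electronic energy above the separated molecules at M06-2X/6-311+G(d,p)//B3LYP-D3(BJ)/def2-SVP in the gas phase.

That leaves the two sides of the equation. Each side holds one carbonyl group and one hydroxyl group: on the left the hydroxyl group stands on C6 and the carbonyl group on C8, and on the right the two have changed places. The calculation places the step at a reaction energy of -0.4 kcal/mol in electronic energy between the separate, relaxed molecules of the two sides at B3LYP-D3(BJ)/def2-SVP in the gas phase. The first single point brings a reaction energy of -1.0 kcal/mol in electronic energy between the separate, relaxed molecules of the two sides at ωB97X-D/def2-SVP//B3LYP-D3(BJ)/def2-SVP in the gas phase. The second has a reaction energy of -0.6 kcal/mol in electronic energy between the separate, relaxed molecules of the two sides at ωB97X-D/def2-TZVP//B3LYP-D3(BJ)/def2-SVP in the gas phase. The third comes to a reaction energy of -1.0 kcal/mol in electronic energy between the separate, relaxed molecules of the two sides at M06-2X/6-311+G(d,p)//B3LYP-D3(BJ)/def2-SVP in the gas phase.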